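The reacting atoms sit in a three-membered ring of one nitrogen and two carbons, and that ring shares its remaining carbon with a four-membered ring: `[H]/N=C1\OC[C@]12[NH:8][CH2:3]2>>[H]/N=C1\OC[C@]12[NH2+:8][CH-:3]2`. What changes in this step is this: a hydrogen-nitrogen bond forms and a carbon-hydrogen bond breaks; the class of this step holds steps that start from one molecule, taken from two public data sets and computed anew, that share one pattern of such changes with it. In the steps of one class the same bonds change and the same ones share an atom; the members have at most 9 non-hydrogen atoms.

The reactant is a spiro compound built on one quaternary carbon that belongs to both rings. The four-membered ring runs from that carbon through a methylene carbon to the ring oxygen, then to an imine carbon that closes back onto the spiro carbon. This imine carbon carries an exocyclic double bond to a nitrogen bearing one hydrogen. The three-membered ring holds N8 and C3, which are bonded to each other and to the spiro carbon. N8 is an amine nitrogen with one hydrogen of its own and no formal charge. C3 is a methylene carbon with two hydrogens, one of which is H3. The spiro carbon stands next to both reacting atoms. H3 starts on C3, and its new partner N8 is the neighbouring ring atom. C3-H3 breaks and N8-H3 forms in the same step. The product is a single overall neutral molecule with two formal charges on neighbouring ring atoms: N8 bears two hydrogens and a positive charge, and C3 bears one hydrogen and a negative charge.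

The two barriers are taken from the minimum at the reactant end of the path; one level serves throughout, B3LYP-D3(BJ)/def2-SVP, for geometries and harmonic frequencies too; free energies are for an ideal gas at 1 atm, 298.15 K; in this class one molecule passes through the saddle point. The Gibbs free energy of activation is the electronic barrier plus the changes in zero-point energy and thermal enthalpy, plus the entropy term, which is minus the temperature times the change in entropy. For this step the calculation gives 67.0 kcal/mol in electronic energy and 63.4 kcal/mol in free energy: its correction is -3.6 kcal/mol. 197 steps counted for the class: a median correction of -3.7 kcal/mol, four in five between -4.4 kcal/mol and -3.0 kcal/mol; this step's correction lies inside that range. To estimate a further step of this class, take 3.7 kcal/mol off its electronic barrier and expect to be within 0.7 kcal/mol, as for at least four in five counted steps. Applied here the rule yields 63.3 kcal/mol, the calculation 63.4 kcal/mol; that leaves 0.1 kcal/mol, which is inside the margin.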